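Start with me at the reactant end of the path, with the two partners as they are drawn and every bond in its place. Here is the whole step, with the reacting atoms labelled: `c1ccc([N-:1][N+:7]#[CH:8])cc1.CCC[CH:4]=[CH2:9]>>CCC[C@@H:4]1[CH:8]=[N:7][N:1](c2ccccc2)[CH2:9]1`

The step drawn here, read from left to right, is a 1,3-dipolar cycloaddition of a nitrile imine to an alkene.

Take the left side slowly. You have `[CH:8]#[N+:7][N-:1]c1ccccc1` as one molecule. A phenyl ring is bonded to N1, N1 carries a formal negative charge, and N1 is bonded to N7, which carries a formal positive charge. N7 has a triple bond to C8, and C8 holds one hydrogen. The other molecule is `[CH2:9]=[CH:4]CCC`. There C4 carries a propyl chain and a double bond to C9, the methylene end.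

Now go to the right side, `CCC[C@@H:4]1[CH:8]=[N:7][N:1](c2ccccc2)[CH2:9]1`. You see a five-membered ring, with the propyl chain on C4 and the phenyl ring on N1. Walk round it and you meet C4, C8, N7, N1 and C9, and then C4 again. On the right C8 still holds its hydrogen, and C9 its two.

Compare the two sides and you can name what has to change. Two new bonds appear: C8-C4 forms and N1-C9 forms. C4-C9 drops to a single bond. C8-N7 is drawn triple on the left and double on the right. N7-N1 is drawn single on both sides.

You need two conventions for the numbers now. The setting, unless another is named: electronic energy, B3LYP-D3(BJ)/def2-SVP, the gas phase, with a barrier measured from the complex of the two partners. For the bonds, by bond order is meant the Wiberg bond order in the IAO basis, by charge the IAO charge.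

Now look at the pairs C8 with C4 and N1 with C9: 1% into the stretch of the path in which the bonds change, the electronic energy at B3LYP-D3(BJ)/def2-SVP in the gas phase stands at 5.1 kcal/mol above the complex of the two partners; C8-C4 is 2.73 Å long (bond order 0.06), N1-C9 is 2.69 Å long (0.05).

How high is the top of the climb? The calculation gives a barrier of 8.9 kcal/mol above the complex of the two partners, in electronic energy at B3LYP-D3(BJ)/def2-SVP in the gas phase. Right beside it stands a barrier of 11.4 kcal/mol above the complex of the two partners, in electronic energy at ωB97M-V/def2-TZVP//B3LYP-D3(BJ)/def2-SVP in the gas phase.

Where does the transition state lie? 29% of the stretch of the path in which the bonds change lies before the transition state.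

Is it early or late? Early or late is judged here by the bond orders: on average the two forming bonds have come 22% of their way at the transition state (early under 40%, late over 60%), which makes it early; the place on the way, in per cent of the stretch, is a second measure.

Along the path the bonds change in one stage.

Look again at C8 with C4 and N1 with C9: 29% into the stretch of the path in which the bonds change, the electronic energy at B3LYP-D3(BJ)/def2-SVP in the gas phase stands at 8.9 kcal/mol above the complex of the two partners; C8-C4 is 2.31 Å long (bond order 0.25), N1-C9 is 2.47 Å long (0.19).

At 29% of that stretch the path is not yet at its end: the energy there lies 68.4 kcal/mol above the minimum at the product end of the path. For the whole step the calculation has a reaction energy of -59.5 kcal/mol between the minima at the two ends of the path, in electronic energy at B3LYP-D3(BJ)/def2-SVP in the gas phase.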